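`Cl[C:6]([CH:5]=[C:7]=[O:3])=[O:1].C[C:4](c1ccc([N+](=O)[O-])cc1)=[O:8]>>C[C@:4]1(c2ccc([N+](=O)[O-])cc2)[O:1][C:6](Cl)=[CH:5][C:7](=[O:3])[O:8]1`

`C[C:6](=[O:1])[CH:5]=[C:7]=[O:3].C[C:4](c1ccc([N+](=O)[O-])cc1)=[O:8]>>C[C:6]1=[CH:5][C:7](=[O:3])[O:8][C@:4](C)(c2ccc([N+](=O)[O-])cc2)[O:1]1`

One class holds both reactions shown: taken from left to right as drawn, either one is a [4+2] cycloaddition of an alpha-oxoketene with a carbonyl compound to a 1,3-dioxin-4-one.

The single change between the two reactions is the group on C6: a chlorine atom in the chloro member, a methyl group in the methyl member. On the left-hand side of each stand two molecules. One is the alpha-oxoketene, a chain in which C7 carries a double bond to O3 and a double bond to C5, C5 carries one hydrogen and is joined to C6, and C6 carries a double bond to O1 beside the varied group. The other, the same molecule in both members, is a ketone with its carbonyl double bond between C4 and O8; C4 bears a methyl group and a benzene ring with a nitro group para to C4. On the right-hand side of each stands one molecule, a six-membered ring that runs O1, C4, O8, C7, C5, C6 and back to O1. Two bonds are new there, O1-C4 and C7-O8, and no bond between two atoms is gone. C6-C5 rises to a double bond. O1-C6, C5-C7 and C4-O8 each drop to a single bond. The varied group sits on C6 on both sides: on the left-hand side C6 is a carbonyl carbon of the open chain, on the right-hand side a ring carbon. In each case the chlorine atom or methyl group is bonded directly to an atom whose bonds change.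

A reaction energy is, for both members, the difference between the separate, relaxed molecules of the two sides, left-hand side subtracted from right-hand side; lower means more negative or less positive, and a lower member is named only where the two differ by more than 1.0 kcal/mol; the structures of reactants and products were optimised once, at B3LYP-D3(BJ)/def2-SVP, and both levels use them; gas phase and electronic energy are common to the four reaction energies.

At M06-2X/def2-TZVP, -20.1 kcal/mol is computed as the reaction energy of the chloro member, -30.2 kcal/mol as that of the methyl member: the methyl member is lower in reaction energy by 10.1 kcal/mol.

The reaction energies at ωB97M-V/def2-TZVP are -18.9 kcal/mol (the chloro member) and -29.2 kcal/mol (the methyl member): a difference of 10.3 kcal/mol, and the methyl member lies lower.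

The methyl member's reaction energy less the chloro member's equals the energy of an exchange on paper, in which the methyl member's reaction runs forwards and the chloro member's backwards.

On going from M06-2X/def2-TZVP to ωB97M-V/def2-TZVP the reaction energy of the chloro member shifts by +1.2 kcal/mol, the one of the methyl member by +1.0 kcal/mol; the difference between the two changes by 0.2 kcal/mol, from -10.1 kcal/mol to -10.3 kcal/mol.

For 824 pairs from 468 reactions of the class, one reaction energy shifts by 1.9 kcal/mol and a pair's difference by 0.3 kcal/mol (median sizes); in eight pairs out of ten the difference changes by 0.5 kcal/mol at most; ranking is possible at M06-2X/def2-TZVP for 567 pairs: at ωB97M-V/def2-TZVP the ranking comes out the same in 527, opposite in none, too close to call in 40; this pair was itself counted.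

If the pair is a new one of this class, take the difference as it stands at M06-2X/def2-TZVP and use that value at ωB97M-V/def2-TZVP: eight pairs out of ten stay within 0.5 kcal/mol; the ranking is kept in 527 of 567 ranked pairs; for a single reaction energy the median shift is 1.9 kcal/mol, two times the difference's 0.3 kcal/mol or more; what is measured is the change of level, not the error of either level.

This pair: a change of 0.2 kcal/mol in the difference, within the 0.5 kcal/mol that covers eight pairs in ten; the ranking is the same both times: the methyl member lies lower at M06-2X/def2-TZVP and at ωB97M-V/def2-TZVP.

How often such an estimate holds was counted on some computed cases of the class; for further cases it may hold less often.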